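The bond to make in `CC(=O)OC[C:9]#[N+:7][N-:6][C:8](c1ccccc1)=[O:1]>>CC(=O)OC[c:9]1[n:7][n:6][c:8](-c2ccccc2)[o:1]1` is C9-O1, which joins the carbonyl oxygen O1 to the carbon at the other end of the chain, and no bond is drawn as breaking. The reactant is an open-chain molecule with two formal charges on neighbouring nitrogens. C9 is triply bonded to N7, which carries the positive charge. N7 is joined to N6, which carries the negative charge, and N6 is bonded to the carbonyl carbon C8, with O1 as its oxygen. On C9 sits a methylene group, and that methylene carries the oxygen of an acetate ester. On C8 sits a phenyl ring, bonded directly to the carbonyl carbon. As the new bond closes, C9-N7, a triple bond in the reactant, and C8-O1, a carbonyl double bond, end up as ring bonds, while N6-C8, a single bond as drawn, gains double-bond character. The product is neutral, and its new five-membered ring holds two carbons, two nitrogens and one oxygen. In that ring O1 now sits between C9 and C8.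

As drawn, this reaction is a ring closure of an N-acyl nitrile imine to a 1,3,4-oxadiazole; a card (the numbers of one class's reactions, counted together) of that class is counted over 36 such reactions that we have computed ourselves; without exception they start from a nitrile imine with a carbon-bound group on the nitrile carbon and an acyl, methoxycarbonyl, dimethylcarbamoyl or (methylthio)carbonyl group on the end nitrogen. Electronic energies throughout, at ωB97M-V/def2-TZVP//B3LYP-D3(BJ)/def2-SVP in the gas phase; barriers are measured from the minimum at the reactant end of the path. The card's barriers have a median of 5.1 kcal/mol; eight of ten lie between 4.8 kcal/mol and 5.7 kcal/mol. The card's test on itself: each member is left out in turn and given the median of the others; the mean absolute error is 0.4 kcal/mol, and 100% of the estimates lie within two kcal/mol. Without this reaction in the count the card's median, its estimate, is 5.1 kcal/mol. Computed for this reaction itself, the barrier is 4.7 kcal/mol. Of the card's barriers eight in ten fill a range, and this one lies at its lower edge, within 0.1 kcal/mol of that end. By 0.4 kcal/mol the estimate is too high: a miss about as large as the card's mean error, 0.4 kcal/mol. At the saddle point, eight of ten of the card's reactions show C9-O1 at 2.28 Å to 2.31 Å; estimate 2.30 Å, calculation 2.31 Å.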